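Student: In `[H]/[N:4]=[C:1](\[NH:8]C)[CH:3](N)[C:2]#N>>N[CH:3]=[C:1]=[NH:4].C[NH:8][C:2]#N`, which bonds change, and how far does the barrier of a step like this one shift between two kinds of calculation?

Tutor: N8-C2 has to be made, and C3-C2 and N8-C1 have to be broken. In this step a carbon-nitrogen bond forms, a carbon-carbon bond breaks, a carbon-nitrogen bond breaks and a carbon-carbon single bond becomes a double bond; the steps of its class, steps that start from one molecule, taken from two public data sets and computed anew, all share this pattern of bonds between the same elements. Membership goes by the changing bonds and by which of them share an atom, not by what else the molecule bears; the largest member has 10 non-hydrogen atoms.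

The reactant is one open-chain molecule. C1 has three neighbours: N4 by a double bond, N8 by a single bond and C3 by a single bond. N4 bears one hydrogen. N8 bears one hydrogen and a methyl group. C3 bears one hydrogen, an amino group and C2, the carbon of a cyano group. N8 and C2 are not bonded in the reactant, but they stand on the neighbouring atoms C1 and C3. At the saddle point, four of the five labelled atoms form a ring, and the fifth lies outside it. The step splits the molecule in two. In the first product, C3-C1 rises to a double bond, so C1 now stands between two double bonds, to C3 and to N4. In the second product, N8 bears the cyano group beside its methyl group and hydrogen.

Both barriers are electronic energies in the gas phase, counted from the minimum at the reactant end of the path, on geometries from B3LYP-D3(BJ)/def2-SVP. This step's barrier is 86.7 kcal/mol at B3LYP-D3(BJ)/def2-SVP and 90.5 kcal/mol at ωB97M-V/def2-TZVP: it moves by +3.8 kcal/mol. Its class, 419 steps computed alike, has a median of +3.8 kcal/mol for that change, with eight of ten from +0.7 kcal/mol to +7.7 kcal/mol: this step lies inside that span. The class moves by +3.8 kcal/mol in the median, by less than its allowance; on a single step the median may help or not; the barrier at ωB97M-V/def2-TZVP of a next step computed alike is estimated by its barrier at B3LYP-D3(BJ)/def2-SVP with the class's median added, give or take 3.9 kcal/mol: it held in eight of ten or more of these steps. If nothing is added, this step's barrier at B3LYP-D3(BJ)/def2-SVP is 3.8 kcal/mol off the one at ωB97M-V/def2-TZVP; adding the median gives 90.5 kcal/mol and leaves 0.0 kcal/mol: within the allowance. The 419 steps counted include this step.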